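How high is the barrier when the saturated ring of this acid moves? Here is the molecule: `[O:6]1[CH2:2][CH2:8][CH2:4][CH2:7][C@@:9]1([C:3](=[O:1])O)[CH2:5]c1cnc(OCCc2nc(oc2C)-c2ccccc2)cc1` The ring is made of O6 and the carbons C9, C7, C4, C8 and C2, and every one of these atoms takes part in the motion. The step is a tetrahydropyran ring leaving its chair. C9 is the only ring carbon with substituents, and it is bonded to O6, C7, C3 and C5. C3 is the carboxylic acid carbon, with O1 as its carbonyl oxygen, and C5 is the methylene that leads to a pyridine ring. An ether oxygen on that pyridine starts a chain out to an oxazole bearing methyl and phenyl groups. Behind coordinates and energies stands the neural network potential OrbMol v2. C5 on C9 is equatorial and C3 on C9 is axial in the starting chair. A chair with an axial group need not be the lower of the ring's two chairs.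

The forecaster, with only the drawing and the motion in hand, took the ring to behave much like plain tetrahydropyran, where the shorter carbon-oxygen bonds and an oxygen without hydrogen ease the eclipsing at the half-chair-like crest. The acid carbon C3 looked flat enough to turn its face toward the ring, which kept its axial penalty small in the forecaster's view. Donation from a ring oxygen lone pair into the antibonding orbital of the C9-C3 bond seemed best in the starting chair, and that favoured the start a little. A favourable electrostatic contact between the acid and O6 was judged likely to survive the motion, as the O6-C9-C3 unit stayed intact. Leaving the chair was also thought to relieve geminal crowding and the contacts of the acid with the ring hydrogens on C4 and C2, offsetting part of the lost donation. The long side chain with the oxazole was counted as too remote to matter. The forecaster concluded that the substituents had little net effect, with the end slightly below the parent value and the barrier staying near it.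

Barriers count from the first minimum, as gas-phase electronic energy. The calculation puts an 8.2 kcal/mol barrier on this step. The barrier comes from a single starting conformer. The guess of 9.8 kcal/mol for the barrier ended up 1.6 kcal/mol too high. The potential imitates ωB97M-V with def2-TZVPD. A chair stands at the start and a boat-like form at the end, and the group joined through C9-C3 turns as well. The ring bonds C9-C7, C7-C4, C4-C8, C8-C2, C2-O6 and O6-C9 all stay in place throughout. The second minimum sits 4.4 kcal/mol above the first, which leaves 3.8 kcal/mol for the reverse step. On the end minus the start the forecaster said 5.0 kcal/mol, which is 0.6 kcal/mol too high. At the top of the barrier the total pucker of the ring comes to 0.59 Å; it is 0.55 Å in the chair and 0.75 Å in the boat-like form. This is the first leg of a ring inversion; the way on to the other chair was not computed.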